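`C[C:4]1=[C:7](c2cccc(C#N)c2)[CH2:9]S[CH2:1]1>>C[c:4]1[c:7](-c2cccc(C#N)c2)[cH:9]s[cH:1]1.[H][H]`

`C[C:4]1=[C:7](Cl)[CH2:9]S[CH2:1]1>>C[c:4]1[c:7](Cl)[cH:9]s[cH:1]1.[H][H]`

Read from left to right, both reactions drawn here are of one class: each is a loss of dihydrogen from a five-membered ring (a 1,4-elimination across the ring).

One difference between the two structures, and it's on C7: the 3-cyanophenyl member carries a benzene ring there, attached through a ring carbon, with a cyano group meta to that attachment; the chloro member carries a chlorine atom. The rest is shared. Each reactant is a dihydrothiophene, a five-membered ring of sulfur and four carbons, running C1, C4, C7, C9 and back through sulfur to C1. C4 bears a methyl group and is double-bonded to C7. C1 and C9 are the two methylene carbons on either side of sulfur.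

Reacting atoms: C1-H1 and H9-C9 break, and H9-H1 forms. Inside the ring, C9-C7 rises to a double bond, C4-C1 rises to a double bond, and C7-C4 drops to a single bond.

Position of the changed group: C7 is next to a carbon that loses a hydrogen, being bonded directly to C9, and it lies two bonds from C1 through C4. The group's own bond to C7 stays in place.

Products: dihydrogen, plus a thiophene with the methyl group on C4 and the member's group on C7.

Both members' barriers are counted from the reactant at its lowest located minimum; gaps of 1.0 kcal/mol or less are left uncalled; each structure is the one optimised at B3LYP-D3(BJ)/def2-SVP, whatever the level of its energy; the numbers compared are electronic energies in the gas phase.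

For the 3-cyanophenyl member the barrier at B3LYP-D3(BJ)/def2-SVP is 59.3 kcal/mol, for the chloro member it is 62.1 kcal/mol, a gap of 2.8 kcal/mol with the 3-cyanophenyl member as the lower.

At B3LYP-D3(BJ)/def2-TZVP one finds a barrier of 59.5 kcal/mol for the 3-cyanophenyl member and of 62.3 kcal/mol for the chloro member: the 3-cyanophenyl member has the lower barrier, by 2.8 kcal/mol.

The change from B3LYP-D3(BJ)/def2-SVP to B3LYP-D3(BJ)/def2-TZVP moves the 3-cyanophenyl member's barrier by +0.2 kcal/mol and the chloro member's by +0.2 kcal/mol: taken as the chloro member's barrier less the 3-cyanophenyl member's, the gap is +2.8 kcal/mol before the change and after, the same to the tenth.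

For the 245 pairs counted in this class, which 213 reactions make up, a gap moves by 0.1 kcal/mol in the median where a barrier moves by 0.9 kcal/mol (sizes alone), and by 0.2 kcal/mol or less in eight pairs of ten; where the gap is called at B3LYP-D3(BJ)/def2-SVP, in 72 pairs, the order holds at B3LYP-D3(BJ)/def2-TZVP in 68, turns in none and is too close to call in 4; this pair is among those counted.

Should a further pair of this class come up, the gap at B3LYP-D3(BJ)/def2-TZVP is usually found within 0.2 kcal/mol of the gap at B3LYP-D3(BJ)/def2-SVP; against a gap's 0.1 kcal/mol, a barrier's own median move is 0.9 kcal/mol: twice as much or more; these numbers are on the change of level alone, not on how true either level is.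

For this pair the gap's move is 0.0 kcal/mol: within the 0.2 kcal/mol that covers eight cases of ten; the pair's order holds: the 3-cyanophenyl member has the lower barrier at B3LYP-D3(BJ)/def2-SVP and at B3LYP-D3(BJ)/def2-TZVP.

How often such an estimate holds was counted on some computed cases of the class; for further cases it may hold less often.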